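Student: How do I work through this step from the drawn structures alone?

Tutor: At the transition state, where does the moving hydrogen stand between its two oxygens, and how close is the alcohol oxygen to the acetyl carbon?

Begin with the reaction as drawn: `O[C@H](C[OH:4])c1cc(-c2ccccc2)n[nH]1.CN(C)c1cc[n+:6]([C:7](C)=O)cc1.CC(C)[C:1](=O)[O-:2]>>C[C:7](=O)[O:4]C[C@@H](O)c1cc(-c2ccccc2)n[nH]1.CC(C)[C:1](=O)[OH:2].CN(C)c1cc[n:6]cc1`. The change drawn is an acyl transfer from an acyl pyridinium ion to an alcohol, with a carboxylate taking the proton.

Now read the labels slowly. O4 is the oxygen of the terminal hydroxyl group of the substrate: it carries H4 and is bonded to a methylene carbon. The next carbon along bears a second hydroxyl group and a five-membered ring with two adjacent nitrogens. That ring carries a phenyl group. C7 is the carbonyl carbon of the acetyl group, bonded to N6, the ring nitrogen with the formal positive charge. The dimethylamino group stands on the ring carbon opposite N6. O2 is the carboxylate oxygen of the isobutyrate with the formal negative charge, and it is bonded to C1.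

Compare the two sides of the arrow: O4-C7 forms and H4-O2 forms, while C7-N6 breaks and O4-H4 breaks. Now the questions can be put exactly. Is H4 nearer to O4 or to O2? How far apart are O4 and C7? How much has C7-N6 stretched?

Take the lengths, one picture at a time. The bonds that break show a C7-N6 separation of 1.47 Å at the reactant end and an O4-H4 distance of 1.01 Å at the reactant end of the path. The saddle point has an O4-C7 length of 2.04 Å and H4-O2 at 1.24 Å and C7-N6 at 1.52 Å and O4-H4 at 1.17 Å. Set beside these are the new bonds, with O4-C7 at 1.36 Å at the end of the path and an H4-O2 distance of 0.98 Å at the path's end.

Lengths are one measure of a bond, and bond orders are another. Here, bond orders are Wiberg values, computed with GFN2-xTB. Around H4 the optimised structure has an O4-H4 bond order of 0.43 at the saddle point and an H4-O2 bond order of 0.40. Around C7 the computation yields an O4-C7 bond order of 0.26 and a C7-N6 bond order of 0.85. What about the carboxylate group that receives H4? It has a C1-O2 bond order of 1.30.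

What is the barrier, and where does the step close? Energies are gas-phase electronic energy, measured from the starting minimum; at the reactant end the molecules form one complex. A neural network potential named OrbMol v2 gave both geometries and energies. The potential was trained to match ωB97M-V with def2-TZVPD. Every electronic energy includes a correction from a small network trained on like steps at the potential's target DFT level. The climb comes out as a 10.1 kcal/mol barrier. The step closes with a -12.8 kcal/mol reaction energy from one end of the path to the other, where the products lie together as one complex. The barrier is counted from one conformer and arrangement of the partners, and a lower one may exist. Zero-point energy is missing from the electronic energies, while a hydrogen moves in this step. The drawing leaves out a hydrogen bond from H4 to a carboxylate oxygen of the isobutyrate (one bond from C1), present at the start. At the end of this path the pyridine has left the carbon; a shallow tetrahedral adduct on the way is not ruled out at the reference level.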